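The case under discussion is `O=[C:7]=[C:6](F)F.CC(C)OC[C:2]#[CH:1]>>CC(C)OC[C:2]1=[CH:1][C:6](F)(F)[C:7]1=O`. On the left, C6 carries two fluorine atoms and is doubly bonded to C7, and C7 is doubly bonded to the oxygen atom. In the other molecule, C1 bears a single hydrogen atom and C2 bears a methylene group, whose oxygen atom leads on to an isopropyl group. The step drawn here, read from left to right, is a [2+2] cycloaddition of a ketene with an alkyne to a cyclobutenone. Partner A is `O=[C:7]=[C:6](F)F`, which bears C6 and C7, and partner B is `[CH:1]#[C:2]COC(C)C`, which bears C1 and C2.

Two bonds form, C6-C1 and C7-C2. The product holds a four-membered ring, with the carbonyl group and the difluorinated carbon side by side. C6-C7 drops to a single bond, and C2-C1 is drawn triple on the left and double on the right.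

The drawing leaves several matters open. Do the two new bonds grow in step, or does one of them run ahead? Where between the two ends of the path does the saddle point lie? Which partner gives electrons, and which of the two pays for the change of shape? How high is the climb, and where does the path end?

Geometry comes first. The optimised saddle point has 2.74 Å for C6-C1 and 1.96 Å for C7-C2 at the transition state. The finished ring has C6-C1 at 1.51 Å at the product end of the path and C7-C2 at 1.50 Å. For the electronic description, by bond order is meant the Wiberg bond order in the IAO basis, by charge the IAO charge, at B3LYP-D3(BJ)/def2-SVP. With that measure, the saddle point shows a C6-C1 bond order of 0.09 at the transition state and a C7-C2 bond order of 0.34. C6-C1 stands at 9% of its change in bond order, and C7-C2 stands at 33% of its change in bond order. Of the bonds already in place, the saddle point shows a C6-C7 bond order of 1.48 and a C2-C1 bond order of 2.47. As for the sequence, along the path C7-C2 changes before C6-C1. The path as a whole has a shape of its own: the path runs in two stages through a single transition state, with no minimum between them. On the position asked about above, the saddle point is early.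

Energies now enter the discussion, and energies are given in free energy (low modes after Grimme, 1 atm) at PBE0-D3(BJ)/def2-TZVP//B3LYP-D3(BJ)/def2-SVP in the gas phase and a barrier is counted from the separated molecules, unless something else is named. On the question of who gives electrons, partner B has given up 0.21 e of charge at the transition state, and partner A has taken up 0.21 e of charge at the transition state. The frontier orbitals of the separated partners stand beside this: the gap from the HOMO of partner B to the LUMO of partner A at B3LYP-D3(BJ)/def2-SVP, 4.5 eV, is smaller than the gap from the HOMO of partner A to the LUMO of partner B at B3LYP-D3(BJ)/def2-SVP, 7.2 eV.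

What does it cost to bend each partner into shape? The electronic distortion energy of partner A at B3LYP-D3(BJ)/def2-SVP in the gas phase, 14.8 kcal/mol, is larger than that of partner B, 3.3 kcal/mol. The 14.8 kcal/mol of electronic energy to distort partner A, the 3.3 kcal/mol of electronic energy to distort partner B and the electronic interaction energy of -15.5 kcal/mol between them add up to the barrier of 2.6 kcal/mol in electronic energy above the separated molecules at B3LYP-D3(BJ)/def2-SVP in the gas phase.

How high is the climb in free energy? One set of structures, the saddle point and the minima on both sides as optimised at B3LYP-D3(BJ)/def2-SVP, gives a barrier in free energy (low modes after Grimme, 1 atm) above the separated molecules in the gas phase of 16.2 kcal/mol at B3LYP-D3(BJ)/def2-SVP, 20.8 kcal/mol at ωB97M-V/def2-TZVP, 19.7 kcal/mol at ωB97X-D/def2-SVP, 22.1 kcal/mol at ωB97X-D/def2-TZVP and 16.0 kcal/mol at PBE0-D3(BJ)/def2-TZVP. Where does the path end? The calculation gives a reaction energy of -61.5 kcal/mol at PBE0-D3(BJ)/def2-TZVP//B3LYP-D3(BJ)/def2-SVP in the gas phase, in free energy (low modes after Grimme, 1 atm), between the separate, relaxed molecules of the two sides.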